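`[Rh+2:4]<-1<-2<-3<-4(<-[n:2]5c(-c6[cH:3]c7c(ccc(c7)Br)o6)cc(-c6sccc6)nc5O)([O:5]C(=[O:6])C)<-[c]5(C)[c-]1(C)[c]2(C)[c]4(C)[c]35C`

My organic partner is a pyrimidine ring, held on Rh4 through N2. The carbon beside N2 carries a benzofuran with a bromine on its benzene ring. The other carbon beside N2 carries a hydroxyl, and a thiophene sits further round the ring. C3 is the furan carbon that carries H3, next to the carbon joined to the pyrimidine. I draw the step.

`[Rh+2:4]<-1<-2<-3<-4(<-[n:2]5c(-c6[cH:3]c7c(ccc(c7)Br)o6)cc(-c6sccc6)nc5O)([O:5]C(=[O:6])C)<-[c]5(C)[c-]1(C)[c]2(C)[c]4(C)[c]35C>>[Rh+2:4]<-1<-2<-3<-4<-5(<-[c-]6([c]5(C)[c]4(C)[c]3([c]62C)C)C)(<-[O:5]=C([OH:6])C)[c:3]2c3c(ccc(c3)Br)oc2-c2cc(nc([n:2]21)O)-c1sccc1`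

The drawing shows a metalation of an aromatic carbon by rhodium, with the proton passed to a bound carboxylate. I read the drawing first. Arrows in the drawing mark atoms through which ligands lend electrons to the metal, and arrows from neighbouring carbons stand together for one side-on hold. A neural network potential named OrbMol v2 produced both geometries and energies. In the starting complex Rh4 holds pentamethylcyclopentadienyl and acetate. O5 is the acetate oxygen on the metal, and O6 is its free partner. At the start C3 touches Rh4, a contact that is not drawn. As drawn, Rh4-C3 and H3-O6 form, and C3-H3 breaks. The complex bears one positive charge in all, and no counterion was included.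

The forecaster saw the structures, the kind of step and a remark on the starting form, and no number. It read Rh4 as a soft, fairly electron-rich cation, with N2 anchoring the substrate, O6 well placed to take H3, and C3 already against the metal in a chelate, and it judged that much of the cost of the approach was paid before the climb began. It took C3 for the electron-rich position of the furan ring, which favoured attack by the metal and eased the barrier, and it gave the distant bromine only a weak pull. Against that it set the hydroxyl beside N2, which crowded the ring on the metal and perhaps held the acetate by a hydrogen bond, along with the cost of twisting the two aromatic units into a flat chelate, and it settled on a barrier of middling height. For the end it weighed the strong new metal-aryl bond against the lost ionic attraction between metal and acetate, with acetic acid staying on through O5, and it called the step near thermoneutral, slightly downhill. It pictured a fairly central saddle, with Rh4-C3 already near bonding and slightly longer than its final value, and C3-H3 clearly stretched but short of full transfer.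

Now I open the calculation. OrbMol v2 approximates ωB97M-V/def2-TZVPD, and a small network trained at that level on similar steps corrected the electronic energies. I fix my zero before anything else. The barrier is counted from the form with a free carboxylate arm, not from the chelate. How tall is the climb? The zero is the starting minimum, with gas-phase electronic energy. I read a 10.1 kcal/mol barrier. The path was traced from one initial conformer. I set that beside the forecast. The guess for the barrier, 12.5 kcal/mol, was 2.4 kcal/mol too high.

What does the whole step give? The end lies 4.4 kcal/mol below the start. On end minus start the forecaster named -1.5 kcal/mol, which is 2.9 kcal/mol too high. The same path gives 14.5 kcal/mol for the reverse step. Zero-point energy is left out of the electronic energies, and a hydrogen moves in this step.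

Now I follow the atoms. How far has the metal come? Rh4-C3 moves from 2.60 Å in the starting form to 2.24 Å at the top of the barrier and to 2.05 Å in the final form. For Rh4-C3 at the saddle point the guess, 2.24 Å, equals what was computed. Where does the proton stand? In the starting form C3-H3 is 1.08 Å, at the top of the barrier 1.33 Å. For C3-H3 in the transition state the guess stood at 1.35 Å, 0.02 Å too long. H3-O6 passes from 1.29 Å at the top of the barrier to 0.98 Å in the final form. What line does it travel? The angle C3-H3-O6 measures 170° at the top of the barrier. What happens to the other bonds on Rh4? Rh4-O5 reads 2.10 Å at the top of the barrier, against 2.06 Å in the starting form and 2.17 Å in the final form. At the top of the barrier Rh4-N2 comes to 2.14 Å; it is 2.15 Å in the starting form and 2.15 Å in the final form. I finish with the angles at the metal. The angle O5-Rh4-C3 measures 97° at the top of the barrier. The angle N2-Rh4-C3 runs from 78° at the top of the barrier to 78° in the final form. The earlier and later steps of the cycle were left out.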